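`C[Si](C)(C)C/[C:5](=[N:7]\C)[O:8][C:3](C)=O`

N7-C3 is the bond to be made in the step `C[Si](C)(C)C/[C:5](=[N:7]\C)[O:8][C:3](C)=O>>C[Si](C)(C)C[C:5]([N:7](C)[C:3](C)=O)=[O:8]`. O8-C3 is the bond to be broken. As drawn, from left to right, this step is a Mumm rearrangement. The reactant, `C/[N:7]=[C:5](\C[Si](C)(C)C)[O:8][C:3](C)=O`, is an isoimide: C5 is joined by a double bond to N7 and by a single bond to O8, and it carries a trimethylsilylmethyl group through that group's methylene carbon. N7 bears one methyl group. O8 links C5 to the acetyl carbon C3, which holds a methyl group and a carbonyl oxygen. The acetyl carbon C3 passes from O8 to N7: N7-C3 forms and O8-C3 breaks. C5-O8 rises to a double bond, and C5-N7 drops to a single bond. The product, `C[C:3](=O)[N:7](C)[C:5](=[O:8])C[Si](C)(C)C`, is an imide: N7 bears a methyl group and two carbonyl carbons, C3 with its methyl group and C5 with the trimethylsilylmethyl group. The zero of every barrier is the reactant at its lowest located minimum; the barriers told here are electronic energies, all at B3LYP-D3(BJ)/def2-SVP; a solvent model enters by single points alone, on the geometries optimised in the gas phase. This step has a barrier of 17.0 kcal/mol in a conductor-like polarizable continuum model of acetonitrile and one of 16.9 kcal/mol in the SMD (solvation model based on density) continuum model of acetonitrile: a change of -0.1 kcal/mol. Among the steps counted for the class, 155 in all, the barrier shifts by a median of -0.5 kcal/mol, in eight of ten steps by -0.8 kcal/mol to -0.3 kcal/mol; this step, itself counted, lies above that span. Should a further step of the class come up, the estimate of the barrier in the SMD model of acetonitrile is the value in the conductor-like model of acetonitrile less 0.5 kcal/mol; that estimate has a margin of 0.3 kcal/mol, the span's greatest distance from the median; no error of a continuum model is in that margin, only the spread of the shift; with 0.3 kcal/mol of margin on 0.5 kcal/mol, eight cases of ten share the sign of the shift, while its size runs from -0.8 kcal/mol to -0.3 kcal/mol. Taking this step as the case, 17.0 kcal/mol less 0.5 kcal/mol is 16.5 kcal/mol; in the SMD model of acetonitrile the calculation finds 16.9 kcal/mol, so that 0.4 kcal/mol lies between the two, outside the margin; had nothing been taken off, only 0.1 kcal/mol would lie between the two: this step is served better without the rule.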